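The reactant end of the path, before any bond has started to change, holds two molecules. The reaction as drawn is `[BH3-:5][NH3+:3].FC(F)(F)[C:9](C1CC1)=[O:8]>>[BH2:5][NH2:3].FC(F)(F)[C@H:9](C1CC1)[OH:8]`. The step drawn here, read from left to right, is a transfer of two hydrogens from an amine borane to a carbonyl group.

The amine borane on the left is `[BH3-:5][NH3+:3]`: boron B5 and nitrogen N3 are joined by a single bond, B5 bears a formal negative charge and N3 a formal positive one. Each of these two atoms carries three hydrogens, and one on each is named here: H3 on N3 and H5 on B5. The other molecule, `FC(F)(F)[C:9](C1CC1)=[O:8]`, is a ketone. Its carbonyl carbon C9 is double-bonded to O8 and carries no hydrogen. Two groups stand on C9: a trifluoromethyl group, whose carbon holds three fluorine atoms, and a cyclopropyl group, a three-membered carbon ring attached through one of its ring carbons. Both stay on C9 from one end of the path to the other.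

Now take the two named hydrogens in turn. H3 leaves nitrogen: H3-N3 breaks, and H3-O8 forms. H5 leaves boron: B5-H5 breaks, and H5-C9 forms. Two bonds form and two break, and each of the two hydrogens passes from the amine borane to the ketone. The hydrogen from nitrogen ends on the oxygen, the hydrogen from boron on the carbon. C9-O8 drops to a single bond.

At the product end the ketone has become the alcohol `FC(F)(F)[C@H:9](C1CC1)[OH:8]`. O8 carries the former H3 as a hydroxyl group, and C9 bears four different substituents: that hydroxyl oxygen, the former H5, the trifluoromethyl group and the cyclopropyl group. That makes C9 a stereocentre, drawn with one configuration. The amine borane has become `[BH2:5][NH2:3]`: B5 and N3 each keep two hydrogens, the formal charges of the reactant are gone, and B5-N3 is drawn as a single bond on this side too. The three-membered ring stands unchanged in the product as drawn.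

Energies are electronic, at B3LYP-D3(BJ)/def2-SVP in the gas phase, counted from the complex of the two partners; how far a bond has come means the share made of its change in Wiberg bond order between the path's two ends. This step's barrier is 8.0 kcal/mol and its reaction energy -19.3 kcal/mol. The saddle point has H3-O8 at 1.42 Å (bond order 0.25), H5-C9 at 1.41 Å (bond order 0.39), H3-N3 at 1.12 Å (bond order 0.64) and B5-H5 at 1.36 Å (bond order 0.53). There the four forming and breaking bonds have come 35% of their way on the mean; in its class, 235 steps computed alike, the median is 38% and eight of ten lie between 34% and 40%: this step lies at the lower edge of that span, within a point of its end. These steps split at their median reaction energy, -17.5 kcal/mol: the more downhill half has its saddle points at a median of 36%, the other half at 39%: in this class the bonds have come less far at the saddle points of the more downhill steps; this step is of the more downhill half. From class to class: of the 167 classes computed alike, the third whose median reaction energies are the most downhill (-107.9 kcal/mol to -35.0 kcal/mol) has its classes' saddle points at a median of 26%, the middle third 39%, the third at the uphill end (-7.8 kcal/mol to +38.4 kcal/mol) 51%; this step's class, at -17.5 kcal/mol, is of the middle third; for related steps textbooks know this direction, the more downhill the earlier the saddle point, as the Hammond postulate. On a next step of this step's class allow for 4 points to either side of the class's median: eight of ten or more of its steps lie within that; less far the more downhill that next step is.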